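In `CC[C:5]#[N+:1][O-:7]` an ethyl group sits on C5, and in `CS(=O)(=O)[C:9](C)=[CH2:4]` a methyl group and a methylsulfonyl group share C9, while its alkene partner C4 is a methylene end with two hydrogens. The product as drawn is `CC[C:5]1=[N:1][O:7][CH2:4][C@:9]1(C)S(C)(=O)=O`.

As drawn, from left to right, this step is a 1,3-dipolar cycloaddition of a nitrile oxide to an alkene.

In the nitrile oxide, C5 is triply bonded to N1, and N1 carries a formal positive charge and a bond to O7, which carries a formal negative charge. Two bonds form: C5-C9 joins the carbon end of the nitrile oxide to the alkene carbon with the two substituents, and O7-C4 joins its oxygen end to the methylene end. C9-C4 drops to a single bond. C5-N1 stands as a double bond in the product, and the drawing of the product has no formal charges on N1 or O7. C5, N1, O7, C4 and C9 make up a five-membered ring. C9 there carries the methyl group, the methylsulfonyl group, C4 and C5, with no hydrogen, and the drawing gives it one specified configuration.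

The level is B3LYP-D3(BJ)/def2-SVP throughout, and the kind of energy is electronic; every structure stays as optimised in the gas phase; a solvent model changes the energy alone; barriers are heights above the separated molecules. The barrier of this step is 2.4 kcal/mol in the gas phase, 4.7 kcal/mol in a conductor-like polarizable continuum model of toluene; that makes a shift of +2.3 kcal/mol. Looking at all 1,540 counted steps of this class, this change of medium moves the barrier by +0.9 kcal/mol in the median; +0.5 kcal/mol to +1.5 kcal/mol covers eight of ten steps; this step, itself counted, lies above that span. As for a further step of this class, to get the barrier in the conductor-like model of toluene, add 0.9 kcal/mol to the one in the gas phase; the margin on that is 0.6 kcal/mol, the farthest that the span runs from its median; such a margin leaves the continuum model's own error aside; at 0.6 kcal/mol the margin is over half of the median's 0.9 kcal/mol: the rule says which way the barrier shifts rather than how far. This step's barrier by the rule is 2.4 kcal/mol plus 0.9 kcal/mol, which is 3.3 kcal/mol; the barrier computed in the conductor-like model of toluene is 4.7 kcal/mol, so that 1.4 kcal/mol lies between the two, outside the margin; the barrier in the gas phase, left as it is, lies 2.3 kcal/mol from the value computed in the conductor-like model of toluene.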